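What sits on the reacting atoms? In `[CH2:3]=[CH:8]/[CH:7]=[CH:5]\[C:6](=[O:9])c1ccccc1OC` the carbonyl carbon C6 carries the oxygen O9 and a benzene ring, and that ring has a methoxy group ortho to the carbonyl. The other substituent on C6 is a chain of four carbons: C5 stands next to C6, then come C7, C8 and the terminal methylene carbon C3. C5 and C7 share a double bond, C8 and C3 share another, and a single bond joins C7 to C8. The chain carries only hydrogens besides.

How is the chain arranged at its inner double bond? As drawn, C6 and C8 lie on the same side of the double bond between C5 and C7, which is the cis arrangement. O9 and C3 are the two ends of one unbroken run of six atoms: O9, C6, C5, C7, C8, C3.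

What does the step do with this run of atoms? The reaction as drawn is `COc1ccccc1[C:6](/[CH:5]=[CH:7]\[CH:8]=[CH2:3])=[O:9]>>COc1ccccc1[C:6]1=[CH:5][CH:7]=[CH:8][CH2:3][O:9]1`. No atom enters or leaves, so reactant and product are isomers. The two ends of the run become bonded, and the open chain closes. The product `COc1ccccc1[C:6]1=[CH:5][CH:7]=[CH:8][CH2:3][O:9]1` holds a six-membered ring of one oxygen and five carbons. In it C3 is a methylene carbon bonded to O9 and C8, and C6 still bears the benzene ring with its methoxy group, which stands outside the new ring.

How high is the barrier to this closure? No structure was relaxed in a solvent: each number there rests on single points at the gas-phase geometries and is set against the gas phase; energies are electronic, at B3LYP-D3(BJ)/def2-SVP, the barrier counted from the minimum at the reactant end of the path; 0.5 kcal/mol or less counts as about the same. For this ring closure the calculation gives a barrier of 17.2 kcal/mol in the gas phase.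

In the conductor-like model acetonitrile raises the barrier by 0.7 kcal/mol and toluene raises it by 0.3 kcal/mol: the second counts as about the same as in the gas phase. In SMD acetonitrile leaves the barrier unchanged to the tenth of a kcal/mol and toluene lowers it by 0.2 kcal/mol: both count as about the same as in the gas phase. The two continuum models part most for acetonitrile: SMD gives a barrier 0.7 kcal/mol lower than the conductor-like model.

The charges are IAO charges. The labelled atoms are the carbonyl oxygen O9, the carbonyl carbon C6 and the chain carbons C5, C7, C8 and C3: C3-O9 forms, C8-C7 rises to a double bond, C5-C6 rises to a double bond, C3-C8 drops to a single bond, C7-C5 drops to a single bond and C6-O9 drops to a single bond. The labelled atoms bear about as much charge, whatever its sign, at the transition state as at the reactant end of the path. In every 100 steps computed alike whose labelled atoms bear about as much charge, signs aside, at the transition state, acetonitrile in the conductor-like model lowers the barrier in 51, raises it in 16 and leaves it about the same in 33: this step belongs to the 16 with the higher barrier; in SMD acetonitrile leaves this step's barrier about the same.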